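The question is which bonds change at the reacting atoms, and how high the barrier is, in the step `[Cl:8][C:6][Cl:2].O=C(C[C:5]#[CH:3])C(F)(F)F>>O=C(C[C:5]1=[CH:3][C@@:6]1([Cl:8])[Cl:2])C(F)(F)F`.

Start with the groups on the reacting atoms. C6 is the carbene carbon of `[Cl:8][C:6][Cl:2]`, and it bears the chlorines Cl8 and Cl2 and nothing else. It has two bonds as drawn and no formal charge. C3 and C5 are the alkyne carbons of `[CH:3]#[C:5]CC(=O)C(F)(F)F`. C3 is the terminal one and bears a single hydrogen, while C5 is the internal one and bears a methylene group. That methylene group links the alkyne to a ketone, and the carbonyl carbon of the ketone carries a trifluoromethyl group on its other side. The carbonyl group and the trifluoromethyl group are therefore attached to neither alkyne carbon directly, because the methylene carbon stands between them and C5.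

Now read the product, `O=C(C[C:5]1=[CH:3][C:6]1([Cl:8])[Cl:2])C(F)(F)F`. C6 is joined to both C3 and C5, so C6-C3 forms and C6-C5 forms in the same step. C3-C5 is triple in the alkyne and double in the product. As drawn, no bond breaks. The product holds every atom of both reactants, so nothing leaves. The product contains a three-membered ring with one double bond in it, a cyclopropene. C6 now has four bonds, to Cl8, Cl2, C3 and C5, and the chlorines stay on it. C3 keeps its hydrogen, and the methylene group stays on C5. The ketone and the trifluoromethyl group appear unchanged as drawn, now as a side chain on the ring.

Each number in a solvent rests on single points at the gas-phase geometries, in electronic energy at B3LYP-D3(BJ)/def2-SVP, and is set against the gas phase; the barrier is counted from the complex of the two partners; up to 0.5 kcal/mol counts as about the same. For this addition the calculation gives a barrier of 4.5 kcal/mol in the gas phase. For acetonitrile, the conductor-like model leaves the barrier unchanged to the tenth of a kcal/mol; SMD lowers it by 0.4 kcal/mol: both count as about the same as in the gas phase. For toluene, the conductor-like model leaves the barrier unchanged to the tenth of a kcal/mol; SMD lowers it by 0.2 kcal/mol: both count as about the same as in the gas phase. Acetonitrile and toluene leave the barrier about where the other does, 0.0 kcal/mol apart, both in the conductor-like model. The charges are IAO charges. The labelled atoms are the carbene carbon C6 with its chlorines Cl8 and Cl2 and the alkyne carbons C3 and C5; at them C6-C3 and C6-C5 form, and C3-C5 is triple in the alkyne and double in the product. The labelled atoms bear 0.16 e less charge, whatever its sign, at the transition state than at the reactant end of the path. Take 100 steps computed alike whose labelled atoms bear over 0.10 e less charge, signs aside, at the transition state: acetonitrile in the conductor-like model lowers the barrier in 31 of them, leaves it about the same in 36 and raises it in 33; this step is among the 36 with about the same barrier; in SMD acetonitrile leaves this step's barrier about the same.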